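The bonds to be made and broken are read from the reaction as drawn, `CC[CH:7]=[C:8]=O.C1C[CH:6]=[CH:3]1>>CC[C@@H:7]1[C:8](=O)[C@H:3]2CC[C@@H:6]12`. The step drawn here, read from left to right, is a [2+2] cycloaddition of a ketene with an alkene to a cyclobutanone. C7-C6 forms and C8-C3 forms, while C7-C8 drops to a single bond and C3-C6 drops to a single bond. One partner, `CC[CH:7]=[C:8]=O`, is ethylketene: C7 carries an ethyl group and one hydrogen, and C8 is bonded to C7 and to the oxygen. The other partner, `[CH:6]1=[CH:3]CC1`, is cyclobutene, a four-membered ring in which C3 and C6 each carry one hydrogen and are linked through two methylene groups. In the product `CC[C@@H:7]1[C:8](=O)[C@H:3]2CC[C@@H:6]12`, C8 is a ketone carbon between C7 and C3, and the new four-membered ring shares C3-C6 with the ring of cyclobutene. C7, C3 and C6 are drawn as defined stereocentres. Every barrier here is an electronic energy at B3LYP-D3(BJ)/def2-SVP; a barrier is counted from the separated molecules; no structure was relaxed in a solvent model: each such model acts on the gas-phase geometries as they are. For this step a barrier of 19.8 kcal/mol in the gas phase stands beside one of 17.8 kcal/mol in a conductor-like polarizable continuum model of toluene, and the shift is -2.0 kcal/mol. Across the 79 steps counted in this class, the same change of medium shifts the barrier by -1.7 kcal/mol in the median, and by -3.1 kcal/mol to -0.9 kcal/mol in eight of ten; this step is one of the counted; it lies within that span. For a further step that belongs to this class, the barrier in the conductor-like model of toluene is estimated as the one in the gas phase less 1.7 kcal/mol; that estimate has a margin of 1.4 kcal/mol, the farthest that the span runs from its median; the margin is as wide as the shift scatters in the class and says nothing of a model's accuracy; the margin of this class is larger than half of its median shift (1.4 kcal/mol against 1.7 kcal/mol): in eight of ten counted steps the barrier shifts the same way, by -3.1 kcal/mol at one end and -0.9 kcal/mol at the other. Worked through for this step, 19.8 kcal/mol less 1.7 kcal/mol equals 18.1 kcal/mol; computed in the conductor-like model of toluene, the barrier is 17.8 kcal/mol; the gap, 0.3 kcal/mol, lies inside the margin; the barrier in the gas phase, left as it is, lies 2.0 kcal/mol from the value computed in the conductor-like model of toluene.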